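Which bonds have to be made and broken in `C/[N:5]=[N+:1](\C)[N-:3]c1ccccc1.C[C:8]#[CH:6]>>C[N:5]1[N:1](C)[N:3](c2ccccc2)[CH:6]=[C:8]1C`? Two bonds form, N5-C8 and N3-C6, and no bond breaks outright. The rest of the work falls to bonds that stay in place and change their order. N5-N1 drops to a single bond. C8-C6, a triple bond in propyne, ends as the double bond of the product. N1-N3 is drawn as a single bond on both sides of the arrow.

Now look at the left-hand partner. What do you have there? A chain of three nitrogens, N5, N1 and N3. N5 carries a methyl group and is double-bonded to N1. N1 carries the second methyl group and a formal positive charge. N3 carries the phenyl ring and a formal negative charge. So N5 and N3 are the two ends of the chain, and those are the two atoms that take up new bonds. N1, in the middle, makes no new bond.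

What about the other partner, `[CH:6]#[C:8]C`? C8 carries the methyl group and C6 carries the hydrogen. Which end of the triple bond goes to which nitrogen? Read it off the product: N5 is joined to C8, the carbon with the methyl group, and N3 is joined to C6, the carbon with the hydrogen. The ring of the product runs N5, N1, N3, C6, C8 and back to N5.

And the formal charges? You will find none in the product as drawn. Each of the three nitrogens has three single bonds there, and the plus on N1 and the minus on N3 are gone. At the saddle point of this step, the reacting atoms form a ring of five atoms. How high is that saddle point?

Each number in a solvent rests on single points at the gas-phase geometries, in electronic energy at B3LYP-D3(BJ)/def2-SVP, and is set against the gas phase; the barrier is counted from the complex of the two partners; up to 0.5 kcal/mol counts as about the same. The calculation gives a barrier of 19.3 kcal/mol in the gas phase. The conductor-like model raises the barrier by 0.6 kcal/mol in acetonitrile and raises it by 0.3 kcal/mol in toluene: the second counts as about the same as in the gas phase. SMD raises the barrier by 0.3 kcal/mol in acetonitrile and raises it by 0.1 kcal/mol in toluene: both count as about the same as in the gas phase. The conductor-like model and SMD lie within 0.5 kcal/mol of each other in the barrier, for each solvent. By charge is meant the IAO charge. The labelled atoms are N5, N1 and N3 of the nitrogen chain and C6 and C8 of propyne, and the bonds that change at them are the new bonds N5-C8 and N3-C6 and the existing bonds N5-N1, N1-N3 and C8-C6. At the transition state the labelled atoms bear 0.28 e less charge, signs aside, than at the reactant end of the path. In every 100 steps computed alike whose labelled atoms bear over 0.10 e less charge, signs aside, at the transition state, acetonitrile in the conductor-like model lowers the barrier in 31, raises it in 34 and leaves it about the same in 35: this step belongs to the 34 with the higher barrier; in SMD acetonitrile leaves this step's barrier about the same.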